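`[CH2:6]=[S+:1][O-:2].c1coc([C:5]#[CH:9])n1`

Note to self, sulfine step. The reacting atoms form a ring of five: C6, S1 and O2 from one partner, C5 and C9 from the other. The step as drawn: `[CH2:6]=[S+:1][O-:2].c1coc([C:5]#[CH:9])n1>>c1coc([C:5]2=[CH:9][O:2][S:1][CH2:6]2)n1`.

As drawn, from left to right, this step is a 1,3-dipolar cycloaddition of a sulfine (a thiocarbonyl oxide) to an alkyne.

The first partner, `[CH2:6]=[S+:1][O-:2]`, is a chain of three heavy atoms. C6 is a methylene end, joined by a double bond to S1. S1 carries a formal plus charge, and O2, bonded to S1, carries a formal minus charge. The second partner, `[CH:9]#[C:5]c1ncco1`, is an alkyne with a hydrogen on one end and a five-membered ring holding one oxygen and one nitrogen on the other. C5 is the alkyne carbon that bears this ring, and C9 is the one that bears the hydrogen. The ring carbon attached to C5 is bonded to both the oxygen and the nitrogen. In the product, `C1=C(c2ncco2)CSO1`, those atoms form a ring, and the drawing carries no formal charge.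

Two bonds form: C6-C5 and O2-C9. C6-S1 drops to a single bond. C5-C9 is drawn triple in the alkyne and double in the product, with C5 still carrying the ring substituent and C9 its hydrogen. S1 stays bonded to both C6 and O2 in the drawing.

Before any numbers, the conventions: barriers are counted from the complex of the two partners; unless something else is named they are given in electronic energy, in the gas phase, at B3LYP-D3(BJ)/def2-SVP. Also, the charges are IAO charges and the bond orders are of Wiberg's kind, in the IAO basis.

Now along the path, from the reactant end. The atoms to look at are C6 and C5, then O2 and C9. 26% into the stretch of the path in which the bonds change, the electronic energy at B3LYP-D3(BJ)/def2-SVP in the gas phase stands at 14.8 kcal/mol above the complex of the two partners; C6-C5 is 2.39 Å long (bond order 0.18), O2-C9 is 2.25 Å long (0.19).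

Where does the transition state lie? The transition state comes at 38% of the stretch of the path in which the bonds change. How far have the bond changes come at that saddle point? Judged by how far the bond changes have come, the transition state is early. And how high is it? The calculation gives a barrier of 16.6 kcal/mol in electronic energy above the complex of the two partners at B3LYP-D3(BJ)/def2-SVP in the gas phase. Beside it stands a barrier of 23.6 kcal/mol in electronic energy above the complex of the two partners at ωB97M-V/def2-TZVP//B3LYP-D3(BJ)/def2-SVP in the gas phase. The path has a single stage.

Back to C6-C5 and O2-C9. 97% into the stretch of the path in which the bonds change, the electronic energy at B3LYP-D3(BJ)/def2-SVP in the gas phase stands at 45.3 kcal/mol below the complex of the two partners; C6-C5 is 1.59 Å long (bond order 0.96), O2-C9 is 1.45 Å long (1.03). At 97% of that stretch the path is not yet at its end: the energy there lies 18.9 kcal/mol above the minimum at the product end of the path. The step comes out with a reaction energy in electronic energy between the minima at the two ends of the path at B3LYP-D3(BJ)/def2-SVP in the gas phase that comes to -64.2 kcal/mol. Oxidised sulfur needs a larger basis than def2-SVP. With the geometries unchanged, a better level, ωB97M-V/def2-TZVP, gives this step a reaction energy of -53.4 kcal/mol.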